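Student: Which bonds change when `CCOC(C)(N)O` splits into three molecules, and how high is the barrier?

Begin with what the drawing shows. In `C[C:1](O)([O:9][CH2:6][CH3:3])[NH2:8]` the carbon C1 bears four groups: a methyl group, a hydroxyl group, the amino nitrogen N8 with its hydrogen H8, and the ether oxygen O9. O9 is bonded to the methylene carbon C6, and C6 to the methyl carbon C3. The products are `[H]/[N:8]=[C:1](/C)O`, `[CH2:6]=[O:9]` and `[CH4:3]`. Set the two sides next to each other and the list of changes can be read off. C1-O9 breaks. C6-C3 breaks. N8-H8 breaks. C3-H8 forms. C1-N8 rises to a double bond, and C6-O9 rises to a double bond. The six atoms H8, N8, C1, O9, C6 and C3 make up a ring of six at the saddle point.

What would one expect from the structures alone? A forecaster who had seen no number reasoned that the lone pair on the nitrogen would push toward C1 while O9 departs. It thought that the hydroxyl group would also support positive character building up at C1. The forecaster concluded that the rupture at C1-O9 should be the easiest part of the step and should stand further along than C6-C3. It expected C1-O9 to be strongly stretched at the saddle point, and it expected C6-C3 to be somewhat longer still. The forecaster judged the carbon-carbon rupture and the delivery of hydrogen to a saturated methyl carbon to be the expensive parts, since the methyl carbon would be a poor acceptor of hydrogen. It therefore expected the barrier to be high.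

Now the geometry of the saddle point. The calculation gives C3-H8 at 1.60 Å and N8-H8 at 1.13 Å and C1-O9 at 2.26 Å and C6-C3 at 2.25 Å at the transition state. On the ether bond, the forecast of 2.05 Å for C1-O9 came out 0.21 Å too short. On the bond within the ethyl group, the forecast of 2.12 Å for C6-C3 came out 0.13 Å too short, which counts as a hit.

Lengths of different kinds of bond are awkward to set against each other, and bond orders help here: charges are IAO charges and bond orders are Wiberg bond orders in the IAO basis, at B3LYP-D3(BJ)/def2-SVP on the data set's geometries. For the two heavy-atom bonds the calculation finds that C1-O9 has made 85% of its change in bond order at the transition state, and that C6-C3 has made 60% of its change in bond order. On the pair that the forecaster ranked: the blind forecast that C1-O9 would be further along than C6-C3 at the transition state has the numbers leaning in its favour: they put C1-O9 ahead, though not by enough on every measure for a firm call. For the hydrogen the calculation finds that N8-H8 has made 32% of its change in bond order at the transition state, and that C3-H8 has made 25% of its change in bond order. Comparing the skeleton with the hydrogen transfer, C1-O9 is further along than N8-H8 at the transition state, and at the transition state, C3-H8 is less advanced than C6-C3. Where does the charge sit while the methyl group is held by two partial bonds? The calculation puts -0.67 e on C3 at the transition state, next to 0.26 e on H8. As for where the saddle point stands between the two sides, on average the four forming and breaking bonds stand at 50% of their change in bond order, and the transition state is central.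

Only now the energies, and a word on how they are counted: barriers are counted from the reactant as the data set optimised it on its own; unless something else is named they are given in electronic energy, in the gas phase, at B3LYP-D3/TZVP. The energies are the RGD1 data set's own, at B3LYP-D3/TZVP; the set assigned the saddle point to this reaction with a trained classifier and reports no path followed from it at a DFT level; bond orders and charges are ours, at B3LYP-D3(BJ)/def2-SVP on the data set's geometries. For the forward step the calculation gives a 71.3 kcal/mol barrier in electronic energy at B3LYP-D3/TZVP in the gas phase (above the reactant as the data set optimised it on its own). On that height, the blind forecast of 58.0 kcal/mol for the barrier in electronic energy at B3LYP-D3/TZVP in the gas phase (above the reactant as the data set optimised it on its own) came out 13.3 kcal/mol too low. Comparing the two sides, the calculation gives a reaction energy of 20.6 kcal/mol in electronic energy at B3LYP-D3/TZVP in the gas phase (between the molecules of the two sides, each as the data set optimised it on its own). For the way back, from the three products to the reactant, it gives a 50.7 kcal/mol reverse barrier in electronic energy at B3LYP-D3/TZVP in the gas phase (above the separate products, each as the data set optimised it on its own).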